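Start with the drawing: `C[N-:7][N+:9]#[C:5]C(F)(F)F.COC(=O)[C:3](c1ccco1)=[O:1]>>COC(=O)[C@@:3]1(c2ccco2)[N:7](C)[N:9]=[C:5](C(F)(F)F)[O:1]1`. In the left partner, N7 carries the formal negative charge and a methyl group, N9 carries the formal positive charge, and C5 bears a trifluoromethyl group. In the right partner, C3 is a carbonyl carbon double-bonded to O1, and it bears a furan ring and the methyl ester group. On the product side C5-O1 and N7-C3 are new bonds, so C3, N7, N9, C5 and O1 make up a ring of five atoms. O1-C3 drops to a single bond, and C5-N9 drops from a triple to a double bond.

The step drawn here, read from left to right, is a 1,3-dipolar cycloaddition of a nitrile imine to a carbonyl group.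

What do I actually mean when I write "the barrier" for this step? Which kind of energy goes with it, and where does the count start? How far apart do the quoted numbers lie?

Baseline: unless something else is named, an energy here is an electronic energy at ωB97M-V/def2-TZVP on geometries from B3LYP-D3(BJ)/def2-SVP in the gas phase and a barrier is counted from the separated molecules. The calculation places the saddle point at a 7.3 kcal/mol barrier above the separated molecules, in electronic energy at ωB97M-V/def2-TZVP//B3LYP-D3(BJ)/def2-SVP in the gas phase.

Now go through the kinds of energy one at a time. Zero-point energy is the vibrational energy that a molecule keeps even in its lowest vibrational state. With that term included, the step has a 7.6 kcal/mol barrier above the separated molecules, in electronic energy with zero-point energy at ωB97M-V/def2-TZVP//B3LYP-D3(BJ)/def2-SVP in the gas phase. Enthalpy is next, with a 7.4 kcal/mol barrier above the separated molecules, in enthalpy at ωB97M-V/def2-TZVP//B3LYP-D3(BJ)/def2-SVP in the gas phase. Free energy brings the step to a 21.9 kcal/mol barrier above the separated molecules, in free energy (harmonic, 1 atm) at ωB97M-V/def2-TZVP//B3LYP-D3(BJ)/def2-SVP in the gas phase. For the low modes, the entry is a 22.5 kcal/mol barrier above the separated molecules, in free energy (low modes after Grimme, 1 atm) at ωB97M-V/def2-TZVP//B3LYP-D3(BJ)/def2-SVP in the gas phase. Then comes the standard state, where the harmonic entry becomes a 20.0 kcal/mol barrier above the separated molecules, in free energy (harmonic, 1 M) at ωB97M-V/def2-TZVP//B3LYP-D3(BJ)/def2-SVP in the gas phase. The entry with treated low modes becomes a 20.6 kcal/mol barrier above the separated molecules, in free energy (low modes after Grimme, 1 M) at ωB97M-V/def2-TZVP//B3LYP-D3(BJ)/def2-SVP in the gas phase.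

Next question: where does the count start? The two partners also form a complex, and that minimum is a starting point of its own. From there the step shows an 11.5 kcal/mol barrier above the complex of the two partners, in electronic energy at ωB97M-V/def2-TZVP//B3LYP-D3(BJ)/def2-SVP in the gas phase. The same start gives a 13.5 kcal/mol barrier above the complex of the two partners, in free energy (harmonic, 1 atm) at ωB97M-V/def2-TZVP//B3LYP-D3(BJ)/def2-SVP in the gas phase.

How far apart do the two zeros lie? Counted from the complex of the two partners the barrier in electronic energy at B3LYP-D3(BJ)/def2-SVP in the gas phase is 8.2 kcal/mol higher than counted from the separated molecules. The depth of the complex is no sharp number here: in a double-zeta basis close partners borrow each other's basis functions, and that lowers both the complex and the transition state by a few kcal/mol against the separated molecules.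

Last, where the step leads. The path has a reaction energy of -37.8 kcal/mol between the minima at the two ends of the path, in electronic energy at B3LYP-D3(BJ)/def2-SVP in the gas phase. The step has a reaction energy of -48.6 kcal/mol between the minima at the two ends of the path, in electronic energy at ωB97M-V/def2-TZVP//B3LYP-D3(BJ)/def2-SVP in the gas phase.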